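As drawn, `O=[C:3]=[CH:2]Br.CCO[CH:8]=[CH2:9]>>CCO[C@H:8]1[C:3](=O)[C@@H:2](Br)[CH2:9]1`, bromine and one hydrogen sit on C2 of the ketene, and C3 next to it carries the oxygen; the ethoxy group and one hydrogen sit on C8 of the alkene, and C9 is a methylene end.

The step drawn here, read from left to right, is a [2+2] cycloaddition of a ketene with an alkene to a cyclobutanone.

The left side holds two molecules: bromoketene, in which C3 stands doubly bonded both to oxygen and to C2, and ethyl vinyl ether, in which a double bond joins C8 and C9. The right side holds one molecule, a cyclobutanone with C3 as its carbonyl carbon. Two bonds are new there, C2-C9 and C3-C8. C2-C3 drops to a single bond, C8-C9 drops to a single bond, and no bond is gone. In the ring, C2 and C8 flank the carbonyl carbon and are each drawn with a defined configuration, and the methylene carbon C9 joins them.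

The energies are electronic, in the gas phase; a reaction energy is the difference between the separate, relaxed molecules of the two sides; the two levels differ in how the energy is computed, not in the structures: the geometries are those of B3LYP-D3(BJ)/def2-SVP. The reaction energy of this step is -23.0 kcal/mol at B3LYP/def2-SVP, -28.0 kcal/mol at B3LYP-D3(BJ)/def2-SVP, a shift of -5.0 kcal/mol. For this class (85 counted steps), shifts run from -7.5 kcal/mol to -5.0 kcal/mol in eight cases of ten, with a median of -6.2 kcal/mol; among those counted, this step lies at the upper end of that span. For a further step in this class, the estimate of the reaction energy at B3LYP-D3(BJ)/def2-SVP is the value at B3LYP/def2-SVP less 6.2 kcal/mol, with a margin of 1.3 kcal/mol, as far as that span reaches from the median; such a margin covers the move from one level to the other and says nothing of the error left at the second. For this step the rule yields -23.0 kcal/mol less 6.2 kcal/mol, that is -29.2 kcal/mol; the value computed at B3LYP-D3(BJ)/def2-SVP is -28.0 kcal/mol, a gap of 1.2 kcal/mol, inside the margin.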